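`O=C[C@@H:2]1[CH:9]=[N:5][CH2:1]1>>O=C/[CH:2]=[CH:9]\[N:5]=[CH2:1]`

`CCOC(=O)[C@H:2]1[CH:9]=[N:5][CH2:1]1>>CCOC(=O)/[CH:2]=[CH:9]\[N:5]=[CH2:1]`

Read from left to right, both reactions drawn here are of one class: each is a four-electron ring opening of a 1-azetine.

One group is swapped and nothing else: the formyl member carries a formyl group on C2, the ethoxycarbonyl member an ethoxycarbonyl group on the same atom. Each starting material is a four-membered ring of C2, C9, N5 and C1, with a double bond between C9 and N5 and a methylene carbon at C1. In both reactions one ring bond goes: C2-C1 breaks. No new bond forms between separate atoms. C2-C9 rises to a double bond, N5-C1 rises to a double bond, and C9-N5 drops to a single bond. The changed group sits directly on a reacting atom: C2, which loses its bond to C1. Each product is an open chain: a methylene end on N5, then C9 and C2 joined by a double bond, and the formyl or ethoxycarbonyl group at the C2 end.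

All barriers here are electronic energies from one level, B3LYP-D3(BJ)/def2-SVP; the geometries come from the gas phase for both media; two barriers that lie 1.0 kcal/mol or less apart count as too close to call; the zero of both barriers is the reactant at its lowest located minimum.

In the gas phase, the formyl member has a barrier of 25.1 kcal/mol and the ethoxycarbonyl member one of 31.6 kcal/mol: the formyl member has the lower barrier, by 6.5 kcal/mol.

The formyl member's barrier stands at 24.6 kcal/mol and the ethoxycarbonyl member's at 31.1 kcal/mol in a conductor-like polarizable continuum model of acetonitrile, a gap of 6.5 kcal/mol with the formyl member as the lower.

With the change of medium the formyl member's barrier moves by -0.5 kcal/mol and the ethoxycarbonyl member's by -0.5 kcal/mol; the gap, the ethoxycarbonyl member's barrier less the formyl member's, stays at +6.5 kcal/mol: unchanged to the tenth.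

For the 399 pairs counted in this class, which 336 reactions make up, the median size of a barrier's move is 0.4 kcal/mol, that of a gap's move 0.4 kcal/mol; 0.9 kcal/mol or less is the move of eight gaps in ten; counted over the 266 pairs whose gap is called in the gas phase: the same order in the conductor-like model of acetonitrile in 248, the other order in none, too close to call in 18; this pair is one of those counted.

As for a further pair of this class, carry the gap over from the gas phase to the conductor-like model of acetonitrile unchanged and allow 0.9 kcal/mol, which covers eight cases of ten; a single barrier moves no further here than a gap: 0.4 kcal/mol in the median against 0.4 kcal/mol; what is counted is what the change of medium does to a pair's gap, not the error of the continuum model.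

The gap of this pair moves by 0.0 kcal/mol, which lies within the 0.9 kcal/mol that covers eight cases of ten; the formyl member has the lower barrier in the gas phase and in the conductor-like model of acetonitrile alike: the order holds.

How often such an estimate holds was counted on some computed cases of the class; for further cases it may hold less often.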